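Start with the drawing: `O=c1o[cH:4][cH:2][cH:6][cH:9]1.C/[CH:3]=[CH:7]/C(F)(F)F>>C[C@H:3]1[C@H:9]2C(=O)O[C@H:4]([CH:2]=[CH:6]2)[C@@H:7]1C(F)(F)F`. As drawn, from left to right, this step is a Diels-Alder reaction of a 2-pyrone with an alkene. Which groups sit on the atoms that react? On the pyrone, C4 carries the ring oxygen and C9 is joined to the ring's carbonyl carbon, while C2 and C6 lie between them; each of these four carbons bears one hydrogen. On the alkene, you find a methyl group on C3 and a trifluoromethyl group on C7, trans across the double bond, with one hydrogen on each of these two carbons. Which bonds change? Two bonds form: C9-C3 and C4-C7. C2-C4 and C9-C6 each drop to a single bond, C6-C2 rises to a double bond, and C3-C7 drops to a single bond. What is new in the product? You now have a ring of six carbons, C9, C3, C7, C4, C2 and C6. The carbonyl carbon and ring oxygen form a two-atom ester bridge across it, with C4 and C9 as the bridgeheads, and C3 and C7 are ring carbons that bear the methyl and trifluoromethyl groups. Gas phase, electronic energies, barriers from the separated molecules; the geometries come from B3LYP-D3(BJ)/def2-SVP. This step's barrier is 14.5 kcal/mol at B3LYP-D3(BJ)/def2-SVP and 19.4 kcal/mol at ωB97M-V/def2-TZVP: it moves by +4.9 kcal/mol. Its class, 180 steps computed alike, has a median of +4.7 kcal/mol for that change, with eight of ten from +3.9 kcal/mol to +6.2 kcal/mol: this step lies inside that span. For a next step of this class computed alike, add the class's median to its barrier at B3LYP-D3(BJ)/def2-SVP and allow 1.5 kcal/mol either way for the barrier at ωB97M-V/def2-TZVP: in the class itself that held for eight of ten or more of the steps. This step's own barriers, 14.5 kcal/mol at B3LYP-D3(BJ)/def2-SVP and 19.4 kcal/mol at ωB97M-V/def2-TZVP, differ by 4.9 kcal/mol; the sum with the median, 19.2 kcal/mol, is 0.2 kcal/mol off, within the allowance. This step is not among the 180 steps counted.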